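`Fc1cccc([C@@H:3]2[CH:1]=[CH:4][S:9]2)c1`

A meta-fluorophenyl group sits on C3, and it is the one substituent other than hydrogen on the carbons that react. The reaction as drawn is `Fc1cccc([C@@H:3]2[CH:1]=[CH:4][S:9]2)c1>>Fc1cccc(/[CH:3]=[CH:1]/[CH:4]=[S:9])c1`. As drawn, from left to right, this step is a four-electron ring opening of a 2H-thiete. The reactant `Fc1cccc([C@@H:3]2[CH:1]=[CH:4][S:9]2)c1` is a four-membered ring of C3, C1, C4 and S9, with sulfur as its one heteroatom and C4-C1 as its carbon-carbon double bond. S9 is bonded to C3 and to C4 by single bonds, and C3, which carries one hydrogen beside the aryl group, is a stereocentre. The product `Fc1cccc(/[CH:3]=[CH:1]/[CH:4]=[S:9])c1` is an open-chain thioaldehyde, with the aryl group at the C3 end of the chain and S9 at the other end. S9-C3 breaks, and it is the one bond lost; no pair of atoms is newly joined. C1-C3 rises to a double bond, drawn with the aryl group and C4 trans across it. C4-C1 drops to a single bond. S9-C4 rises to a double bond, which makes C4 the thioaldehyde carbon. C3 is no stereocentre in the product. Reaction energies are differences between the reactant and the product, each at its lowest located minimum; one set of geometries, optimised at B3LYP-D3(BJ)/def2-SVP, serves both levels; electronic energies in the gas phase are used throughout. For this step the calculation gives a reaction energy of -8.7 kcal/mol at M06-2X/def2-TZVP and of -6.6 kcal/mol at ωB97M-V/def2-TZVP; the shift is +2.1 kcal/mol. In this class, with 106 steps counted, the shift has its median at +1.4 kcal/mol; +0.6 kcal/mol to +2.1 kcal/mol holds eight of ten; this step is among those counted and lies at the upper end of that span. For a further step in this class, its reaction energy at M06-2X/def2-TZVP plus 1.4 kcal/mol stands for the one at ωB97M-V/def2-TZVP, with a margin of 0.8 kcal/mol, that span's farthest reach from its median; it is the shift's spread that the margin measures: how near either level comes to the true value is another matter; a margin of more than half the median (0.8 kcal/mol on 1.4 kcal/mol) leaves the sign of the shift settled in eight cases of ten and its size open between +0.6 kcal/mol and +2.1 kcal/mol: what carries over is which way, not how far. Applied to this step, the rule turns -8.7 kcal/mol into -7.3 kcal/mol (plus 1.4 kcal/mol); at ωB97M-V/def2-TZVP the calculation gives -6.6 kcal/mol; the two values lie 0.7 kcal/mol apart, inside the margin; the rule aside, 2.1 kcal/mol separates the value at M06-2X/def2-TZVP from the value at ωB97M-V/def2-TZVP.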